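I begin with the drawing. The step as drawn: `o1c(C)ccc1/[CH:7]=[CH:3]/[C:5](c1c(ccc2ccc(oc21)=O)OC)=O.C[S-:1]>>o1c(ccc1C)[C@@H:7](/[CH:3]=[C:5](\c1c(OC)ccc2c1oc(cc2)=O)[O-])[S:1]C`. C7 carries one hydrogen and the methylfuryl ring. C3 sits between C7 and C5. C5 is the carbonyl carbon, and it is bonded to a fused ring system with a methoxy group next to that bond. S1 bears a methyl group and the negative charge. One bond forms, C7-S1, and no bond breaks. C3-C7 falls to a single bond. C5-C3 becomes double, and the carbonyl bond at C5 becomes single. In the product, C5 bears the oxygen with the negative charge. This is a conjugate addition of a thiolate to an unsaturated carbonyl compound.

What should the structures tell me? From the structures one would expect an easy step, because the charge would be unscreened and the acceptor would be good. The forecaster reasoned that the methylfuryl group on C7 would be the main cost. It thought that this ring would lose conjugation as C7 pyramidalized. The forecaster expected the forming C7-S1 bond to stay clearly longer than a normal single bond. It judged that anionic sulfur additions should keep this bond long at the transition state.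

Now I turn to the saddle point. The computed structure has a C7-S1 length of 2.44 Å in the transition structure. The guess of 2.40 Å for C7-S1 proved 0.04 Å too short. The product has C7-S1 at 1.93 Å at the path's end.

Next I want the bond orders. GFN2-xTB provided the Wiberg bond orders and the charges. For three of the bonds I named, I find C7-S1 with a bond order of 0.35 in the transition structure, C3-C7 with a bond order of 1.44 and C5-C3 with a bond order of 1.24.

Which partner gives the electrons? The methanethiolate has given up electron density at the saddle point, and the substrate has taken up electron density at the transition state.

How high is the climb? The measure is gas-phase electronic energy, from the partners' complex. Both energies and geometries stem from OrbMol v2 (a neural network potential). The potential was fitted to ωB97M-V/def2-TZVPD. Energies and geometries both carry a correction from a small network taught on like steps at the potential's target DFT level. This step needs a barrier that comes to 2.5 kcal/mol. The blind forecast of 7.0 kcal/mol for the barrier came out 4.5 kcal/mol too high. A single conformer and arrangement of the partners was followed, and a lower one is not ruled out.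

One question remains for me. Where does the step finish? The calculation shows an energy change of -1.0 kcal/mol from one end of the path to the other.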